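What did the forecaster think on seeing the two structures? The forecaster reasoned that two hydroxyl groups would trade places between neighbouring atoms. It reasoned that the two sides share one constitution and should differ only in the sense of chirality at the carbon. The two sides were therefore expected to stand at essentially the same energy.

What do the drawn structures themselves say? The reactant is `C[N:3]([OH:2])[C@@H:5](N)[OH:6]` and the product is `C[N:3]([OH:6])[C@H:5](N)[OH:2]`. In the reactant O2 is bonded to N3 and O6 is bonded to C5. In the product each oxygen sits on the other atom. Two bonds break, N3-O2 and C5-O6. Two new bonds appear in the product, N3-O6 and C5-O2. The four reacting atoms make a ring of four at the saddle point.

What look of the transition state did the forecaster expect? The forecaster pictured a puckered ring in which each oxygen would bridge both the carbon and the nitrogen. It reasoned that an exchange between two sides of equal energy should give a transition state balanced between them. The position was expected to be central.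

What lengths did the forecaster expect for the two forming bonds? The forecaster thought that breaking and forming bonds should be close to equal in length in such a balanced ring. It reasoned that the forming bond to carbon should be stretched well beyond an ordinary single bond. The forming bond to nitrogen was expected to be the somewhat shorter of the two, since the forecaster mistakenly thought that bonds between nitrogen and oxygen are shorter than those between carbon and oxygen, when in fact a hydroxylamine's N-O bond is usually slightly longer than an alcohol's C-O bond.

How high a barrier did the forecaster expect? The forecaster argued that overlap of each oxygen with both of its partners would be poor in so tight a ring. It thought that the amino group on the carbon and the lone pair on the nitrogen could lend some help to a partly cationic carbon. The forecaster judged that no gentler alternative would be open in the gas phase, and it expected a very high barrier.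

What geometry does the calculation give at the saddle point? It shows N3-O6 at 1.99 Å and C5-O2 at 2.03 Å and N3-O2 at 1.95 Å and C5-O6 at 2.06 Å at the transition state.

What is meant by a bond order in what comes next? A word on the definition: bond orders are Wiberg bond orders in the IAO basis and charges are IAO charges, at B3LYP-D3(BJ)/def2-SVP on the data set's geometries.

How much bonding is there in the ring? For the forming pair, the bond order of N3-O6 at the transition state, 0.40, is larger than that of C5-O2, 0.27. For the breaking pair, the bond order of N3-O2 at the transition state, 0.40, is larger than that of C5-O6, 0.22.

How far has each bond come? On the two forming bonds: N3-O6 has made 40% of its change in bond order at the transition state, and C5-O2 has made 25% of its change in bond order. On the two breaking bonds: N3-O2 has made 62% of its change in bond order, and C5-O6 has made 78% of its change in bond order. Over the whole ring, on average the four forming and breaking bonds stand at 51% of their change in bond order. The calculation also gives a synchronicity of 0.76 at the transition state.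

Where does the charge sit? The calculation puts a charge of -0.64 e on O2 at the transition state and a charge of -0.69 e on O6. The carbon carries a charge of 0.30 e on C5.

On what footing do the energies stand? A word on convention: unless something else is named, an energy here is an electronic energy at B3LYP-D3/TZVP in the gas phase, and a barrier is counted from the reactant as the data set optimised it on its own. The saddle point and the energies, at B3LYP-D3/TZVP, come from the RGD1 data set, which assigned the saddle point to this reaction with a trained classifier and reports no path followed from it at a DFT level; ours, on the data set's geometries, are the bond orders and charges, at B3LYP-D3(BJ)/def2-SVP.

How do the two sides compare in energy? The calculation gives a reaction energy of 0.0 kcal/mol in electronic energy at B3LYP-D3/TZVP in the gas phase (between the molecules of the two sides, each as the data set optimised it on its own).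

How high is the climb? The calculation gives a 69.0 kcal/mol barrier in electronic energy at B3LYP-D3/TZVP in the gas phase (above the reactant as the data set optimised it on its own). For the way back it gives a reverse barrier of 69.0 kcal/mol in electronic energy at B3LYP-D3/TZVP in the gas phase (above the product as the data set optimised it on its own).

What became of the forecast, item by item? On the position of the saddle point: the blind forecast that the transition state would be central holds: this is a central transition state. On the new bond to nitrogen: the blind forecast of 1.90 Å for N3-O6 at the transition state came out 0.09 Å too short, which counts as a hit. On the new bond to carbon: the forecast of 2.00 Å for C5-O2 came out 0.03 Å too short, which counts as a hit. On the barrier: the blind forecast of 56.0 kcal/mol for the barrier in electronic energy at B3LYP-D3/TZVP in the gas phase (above the reactant as the data set optimised it on its own) came out 13.0 kcal/mol too low.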